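What is the barrier of the step below, and how does its number change with the level of theory?

The step as drawn is `COC[N:3]=[N+:8]=[N-:1].C/[CH:9]=[CH:6]/C1OCCO1>>COC[N:3]1[N:8]=[N:1][C@H:6](C2OCCO2)[C@H:9]1C`. On the azide, N3 carries a methoxymethyl group, while N8 and the terminal N1 carry no substituent. On the alkene, C9 carries a methyl group and C6 carries a dioxolane ring, attached through the ring carbon between the two oxygen atoms.

As drawn, from left to right, this step is a 1,3-dipolar cycloaddition of an azide to an alkene.

N3-C9 and N1-C6 form in the same step. C9-C6 drops to a single bond, and N3-N8 drops to a single bond. At the transition state the reacting atoms form a ring of five atoms.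

The forecaster judged the alkyl azide a modest dipole and the alkene a poor partner. It reasoned that the methyl and acetal groups should polarise the alkene only weakly. The regiochemistry as drawn was thought to lower the barrier by little.

Turning a carbon-carbon pi bond and a nitrogen-nitrogen pi bond into two carbon-nitrogen sigma bonds should release energy. The forecaster argued that the lost stabilisation of the azide should offset part of that gain. It thought that the neighbouring substituents on the product ring should reduce the release further.

Unless something else is named, an energy here is an electronic energy at ωB97M-V/def2-TZVP on geometries from B3LYP-D3(BJ)/def2-SVP in the gas phase and a barrier is counted from the separated molecules.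

The climb to the saddle point comes out as a barrier of 17.8 kcal/mol at ωB97M-V/def2-TZVP//B3LYP-D3(BJ)/def2-SVP in the gas phase, in electronic energy, above the separated molecules. The blind forecast of 22.0 kcal/mol for the barrier in electronic energy above the separated molecules at ωB97M-V/def2-TZVP//B3LYP-D3(BJ)/def2-SVP in the gas phase was 4.2 kcal/mol too high.

Now the same structures at other levels. With the saddle point and the minima on both sides kept as optimised at B3LYP-D3(BJ)/def2-SVP, the barrier in electronic energy above the separated molecules in the gas phase comes to 10.9 kcal/mol at B3LYP-D3(BJ)/def2-SVP, 19.0 kcal/mol at B3LYP/6-31G(d), 21.0 kcal/mol at M06-2X/def2-TZVP, 14.9 kcal/mol at ωB97X-D/def2-SVP and 17.8 kcal/mol at ωB97M-V/def2-TZVP.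

Each alternative can also be set against the level of the geometries. For the first of them, in electronic energy in the gas phase, the change from B3LYP-D3(BJ)/def2-SVP to B3LYP/6-31G(d)//B3LYP-D3(BJ)/def2-SVP raises the barrier, counted from the separated molecules, by 8.1 kcal/mol. For the second, in electronic energy in the gas phase, the change from B3LYP-D3(BJ)/def2-SVP to M06-2X/def2-TZVP//B3LYP-D3(BJ)/def2-SVP raises the barrier, counted from the separated molecules, by 10.1 kcal/mol. For the third, in electronic energy in the gas phase, the change from B3LYP-D3(BJ)/def2-SVP to ωB97X-D/def2-SVP//B3LYP-D3(BJ)/def2-SVP raises the barrier, counted from the separated molecules, by 4.0 kcal/mol.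

The step leads on to the triazoline ring of the product.

The path closes with a reaction energy of -25.1 kcal/mol at B3LYP-D3(BJ)/def2-SVP in the gas phase, in electronic energy, between the minima at the two ends of the path. The step gives a reaction energy of -29.0 kcal/mol at ωB97M-V/def2-TZVP//B3LYP-D3(BJ)/def2-SVP in the gas phase, in electronic energy, between the minima at the two ends of the path. The calculation also yields a reaction energy of -35.9 kcal/mol at ωB97M-V/def2-TZVP//B3LYP-D3(BJ)/def2-SVP in the gas phase, in electronic energy, between the separate, relaxed molecules of the two sides. The blind forecast of -20.0 kcal/mol for the reaction energy in electronic energy between the separate, relaxed molecules of the two sides at ωB97M-V/def2-TZVP//B3LYP-D3(BJ)/def2-SVP in the gas phase was 15.9 kcal/mol too high.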